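The forecaster thought first of the two charges in the substrate, in the step drawn as `O=C1[C@@H]([C@H]([NH+:7]([C@H](c2ccccn2)[C@H]1C(=O)OC)[C@@:3](Oc1ccccc1)(C)[O-:6])c1ncccc1)C(OC)=O.[nH:1]1cccc[c:10]1=[O:11]>>[C@@H]1(c2ncccc2)[C@H](C([C@H](C(OC)=O)[C@@H](c2ccccn2)[N:7]1[C@@:3](C)([OH:6])Oc1ccccc1)=O)C(OC)=O.c1c[c:10]([OH:11])[n:1]cc1`.

The step is a proton relay by way of 2-pyridone that turns a zwitterionic tetrahedral adduct into the neutral form.

In the substrate, N7 carries H7 and a formal positive charge, and O6 on C3 carries a formal negative charge. C3 also bears a methyl group and a phenoxy group. N7 sits in a six-membered ring with two pyridyl groups, two ester groups and a ring carbonyl. In the pyridone, N1 carries H1 and O11 is double-bonded to C10. As drawn, O6-H1 and H7-O11 form, while N7-H7 and N1-H1 break.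

The forecaster reasoned that such separated charges would be poorly stabilised in the gas phase. It judged that O6 would be very basic, even with the phenoxy group on C3. It argued that the pyridyl, carbonyl and ester groups would weaken the hold of N7 on H7. The forecaster concluded that neutralising both charges should release a lot of energy, even after paying for what it mistook for the less favourable tautomer of the pyridone; in the gas phase the free hydroxy form is in fact slightly the more stable. The reactants should lie in a tight arrangement, with H1 pulled toward O6 and H7 leaning toward O11. The forecaster pictured this cyclic arrangement as flexible enough to cost little. It expected a low barrier from all this.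

The forecaster reasoned that protonating O6 would be the strongest pull, so H1 should go first. It expected N1-H1 to be stretched a good deal at the saddle point. As H1 left, O11 should become more basic and should then draw H7 away from N7. The forecaster expected this second transfer to be behind the first, so N7-H7 should be stretched only moderately at the saddle point. That bond would be longer than a normal ammonium bond but short of the middle of the transfer.

OrbMol v2 (a neural network potential) supplied both geometries and energies.

Gas-phase electronic energy is meant, measured from the reactant-side minimum; in that minimum the molecules lie together as one complex.

For this step the computation returns a 3.7 kcal/mol barrier. The blind forecast of 3.0 kcal/mol for the barrier ended up 0.7 kcal/mol too low. The same step has a reaction energy that comes to -7.8 kcal/mol from one end of the path to the other, the products lying together as one complex. The barrier is counted from a single arrangement and conformer of the partners, and a lower one is not ruled out.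

Now the hydrogens. Around the two oxygens, the products show an O6-H1 distance of 0.99 Å at the end of the path and an H7-O11 distance of 0.98 Å at the path's end. H7-O11 in the transition structure, 1.58 Å, is longer than O6-H1, 1.16 Å. GFN2-xTB provided the bond orders, of Wiberg's kind. In those terms the saddle point has O6-H1 with a bond order of 0.50 at the transition state and H7-O11 with a bond order of 0.15. The heavy-atom bonds beside these hydrogens come out as C3-O6 with a bond order of 1.14, N7-C3 with a bond order of 0.79 and O11-C10 with a bond order of 1.40. The two bonds that break carry N7-H7 with a bond order of 0.73 and N1-H1 with a bond order of 0.37.

At the nitrogen of the substrate, the reactant shows an N7-H7 distance of 1.04 Å at the start of the path, and the saddle point shows N7-H7 of length 1.08 Å at the transition state. The forecast of 1.15 Å for N7-H7 lay 0.07 Å too long.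

The pyridone nitrogen gives the other pair, with N1-H1 of length 1.05 Å in the path's first minimum and an N1-H1 distance of 1.34 Å at the saddle. The forecast of 1.30 Å for N1-H1 was 0.04 Å too short. The potential stands in for ωB97M-V with def2-TZVPD. To agree with DFT on like steps, the energy of the saddle point was lowered by three tenths of a kcal/mol. The electronic energies contain no zero-point energy, while a hydrogen moves in this step.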